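`N#CC[N:3]=[N+:8]=[N-:6].CC(=O)[C:2](C)=[CH2:1]>>CC(=O)[C@:2]1(C)[N:3](CC#N)[N:8]=[N:6][CH2:1]1`

`N#CC[N:3]=[N+:8]=[N-:6].C[C:2](C)=[CH2:1]>>C[C:2]1(C)[N:3](CC#N)[N:8]=[N:6][CH2:1]1`

Read from left to right, both reactions drawn here are of one class: each is a 1,3-dipolar cycloaddition of an azide to an alkene.

The single change between the two structures lies on C2 of the alkene: the acetyl member carries an acetyl group there, and the methyl member carries a methyl group in its place. The rest of the two drawings is shared. The azide in both is cyanomethyl azide, a chain of three nitrogens, N3, N8 and N6, with N8 in the centre and the cyanomethyl group on N3. The alkene in both has a methylene end, C1, doubly bonded to C2, and C2 bears one methyl group besides the varied group. The varied group stands directly on a reacting atom: its attachment point is C2, an atom that gains a bond. Two bonds form, N3-C2 and N6-C1, and no bond is drawn as breaking outright. C2-C1 drops to a single bond, as does N3-N8. Each product is a five-membered ring of C2, N3, N8, N6 and C1, with a double bond between N8 and N6 and the cyanomethyl group on N3. In the acetyl member's product, C2 holds a methyl and an acetyl group; in the methyl member's product, it holds two methyl groups.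

The two barriers have one kind of zero: the separated molecules; all barriers here are electronic energies from one level, B3LYP-D3(BJ)/def2-SVP; one set of geometries, from the gas phase, serves both media; at 1.0 kcal/mol or less a gap counts as too close to call.

In the gas phase the calculation gives 9.0 kcal/mol for the acetyl member and 12.2 kcal/mol for the methyl member: the two lie 3.2 kcal/mol apart, and the acetyl member has the lower barrier.

The acetyl member's barrier stands at 10.3 kcal/mol and the methyl member's at 12.9 kcal/mol in a conductor-like polarizable continuum model of toluene; the acetyl member's is the lower by 2.6 kcal/mol.

Set against the gas phase, the conductor-like model of toluene moves the acetyl member's barrier by +1.3 kcal/mol and the methyl member's by +0.7 kcal/mol; with its sign, as the methyl member's barrier less the acetyl member's, the gap reads +3.2 kcal/mol and then +2.6 kcal/mol: a move of 0.6 kcal/mol.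

Taking the counted pairs of the class together, 490 pairs of 505 reactions, by size, the median move is 0.8 kcal/mol for a barrier and 0.3 kcal/mol for a gap, and eight gaps of ten move by 0.6 kcal/mol or less; 278 of the pairs have a gap that is called in the gas phase: in the conductor-like model of toluene the order is kept in 253 of these, turned round in none and too close to call in 25; this pair is among those counted.

With a further pair of the class in view, the gap in the gas phase carries over to the conductor-like model of toluene as it is, within 0.6 kcal/mol in eight cases of ten; against a gap's 0.3 kcal/mol, a barrier's own median move is 0.8 kcal/mol: twice as much or more; what is counted is how the change of medium carries through a pair, not the error of the continuum model.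

For this pair the gap's move is 0.6 kcal/mol: within the 0.6 kcal/mol of eight in ten; the acetyl member has the lower barrier in the gas phase and in the conductor-like model of toluene alike: the order holds.

How often such an estimate holds was counted on some computed cases of the class; for further cases it may hold less often.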